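`C[C@:5]1(C(F)F)[CH2:4][O:8][C:9]1=O`

C5 carries a methyl group and a difluoromethyl group, C4 is a methylene carbon, and C9 is a carbonyl carbon with O8 as its neighbour. The reaction as drawn: `C[C@:5]1(C(F)F)[CH2:4][O:8][C:9]1=O>>C[C:5](C(F)F)=[CH2:4].O=[C:9]=[O:8]`. The step drawn here, read from left to right, is a loss of carbon dioxide from a beta-lactone ([2+2] cycloreversion to an alkene). The left side is one molecule, the beta-lactone `C[C@:5]1(C(F)F)[CH2:4][O:8][C:9]1=O`, a four-membered ring. The right side is two separate molecules, the alkene `[CH2:4]=[C:5](C)C(F)F` and carbon dioxide `O=[C:9]=[O:8]`. C5-C9 breaks, and C4-O8 breaks. Every bond on the right side joins atoms already bonded on the left. C5-C4 rises to a double bond, with C4 as the methylene end of the alkene. O8-C9 rises to a double bond, and the carbonyl oxygen on C9 is the other oxygen of carbon dioxide. C5 is a stereocentre in the lactone, with four different substituents; in the alkene it carries no stereo mark.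

The energies are electronic, in the gas phase; each reaction energy is taken between the separate, relaxed molecules of the two sides; both levels are run on one set of geometries, from B3LYP-D3(BJ)/def2-SVP. This step's reaction energy reads -11.2 kcal/mol at B3LYP-D3(BJ)/def2-SVP and -11.6 kcal/mol at ωB97M-V/def2-TZVP; that is a shift of -0.4 kcal/mol. In this class, with 172 steps counted, the shift has its median at +1.2 kcal/mol; +0.3 kcal/mol to +1.7 kcal/mol holds eight of ten; this step is among those counted and lies under that span. With a further step of this class in hand, its reaction energy at B3LYP-D3(BJ)/def2-SVP plus 1.2 kcal/mol stands for the one at ωB97M-V/def2-TZVP, give or take 0.9 kcal/mol (how far the span above reaches from its median); the margin tells how well the one level can stand in for the other in this class, not how accurate either is. Applied to this step, the rule turns -11.2 kcal/mol into -10.0 kcal/mol (plus 1.2 kcal/mol); the value computed at ωB97M-V/def2-TZVP is -11.6 kcal/mol, 1.6 kcal/mol away, outside the margin.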